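`Fc1ccc([C@@H:2]2[CH2:6][CH:7]=[N:5]2)cc1>>Fc1ccc(/[CH:2]=[N:5]/[CH:7]=[CH2:6])cc1`

`C[Si](C)(C)O[C@H:2]1[CH2:6][CH:7]=[N:5]1>>C[Si](C)(C)O/[CH:2]=[N:5]/[CH:7]=[CH2:6]`

The two reactions shown share their class: either one, taken from left to right as drawn, is a four-electron ring opening of a 1-azetine.

The one thing that differs between the two drawings is the group on C2: 4-fluorophenyl in the 4-fluorophenyl member, trimethylsiloxy in the trimethylsiloxy member. For both members, the left-hand side is a four-membered ring with one nitrogen in it. Going round that ring: C2 is bonded to C6 and to N5, C6 to C7, and C7 back to N5 through a double bond. The right-hand side is an open chain, running from C2 through N5 and C7 to C6, with C6 as a methylene end. Same bond changes for both members. C6-C2 breaks, and that is what opens the ring. N5-C2 rises to a double bond, C6-C7 rises to a double bond, and C7-N5 drops to a single bond. Now the group. It sits directly on C2 on both sides, so it is on an atom whose bonds change: an end of the broken bond on the left, the carbon end of the new carbon-nitrogen double bond on the right. In the 4-fluorophenyl member, C2 carries a benzene ring through one of its carbons, with the fluorine further off at the para position. In the trimethylsiloxy member, C2 carries an oxygen, and that oxygen bears the silicon with its three methyl groups.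

Either member's reaction energy is a difference between the reactant and the product, each at its lowest located minimum: right-hand side less left-hand side; at neither level is a structure relaxed again: reactants and products stand as optimised at B3LYP-D3(BJ)/def2-SVP; lower means further towards the negative; at 1.0 kcal/mol or less apart, two reaction energies are too close to call; neither the kind of energy nor the medium changes: each number is an electronic reaction energy in the gas phase.

At M06-2X/def2-TZVP, -12.0 kcal/mol is computed as the reaction energy of the 4-fluorophenyl member, -17.6 kcal/mol as that of the trimethylsiloxy member; the difference comes to 5.6 kcal/mol, and the lower value belongs to the trimethylsiloxy member.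

The 4-fluorophenyl member has a reaction energy of -9.6 kcal/mol at ωB97M-V/def2-TZVP, the trimethylsiloxy member one of -15.8 kcal/mol; the difference comes to 6.2 kcal/mol, and the lower value belongs to the trimethylsiloxy member.

Run the trimethylsiloxy member's reaction forwards and the 4-fluorophenyl member's backwards, on paper: the energy of that exchange is the trimethylsiloxy member's reaction energy less the 4-fluorophenyl member's.

The step from M06-2X/def2-TZVP to ωB97M-V/def2-TZVP changes the reaction energy of the 4-fluorophenyl member by +2.4 kcal/mol and that of the trimethylsiloxy member by +1.8 kcal/mol; that takes the difference from -5.6 kcal/mol to -6.2 kcal/mol: a change of 0.6 kcal/mol.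

The count for this class covers 399 pairs built from 336 reactions: by size, reaction energies shift by 2.1 kcal/mol in the median and differences change by 0.2 kcal/mol; eight in ten differences change by no more than 0.6 kcal/mol; for the 296 pairs that can be ranked at M06-2X/def2-TZVP, the ranking at ωB97M-V/def2-TZVP is the same in 273, reversed in none and too close to call in 23; this pair is one of the pairs counted for the class.

On a further pair from this class, carry the difference at M06-2X/def2-TZVP over unchanged; eight times out of ten the difference at ωB97M-V/def2-TZVP lies within 0.6 kcal/mol of that; the ranking is kept in 273 of 296 ranked pairs; for a single reaction energy the median shift is 2.1 kcal/mol: at least twice a difference's 0.2 kcal/mol; the counts compare one setting with the other and give no verdict on either level.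

In this pair the difference changes by 0.6 kcal/mol, within the rule's 0.6 kcal/mol; at M06-2X/def2-TZVP as at ωB97M-V/def2-TZVP, the lower reaction energy belongs to the trimethylsiloxy member.

How often such an estimate holds was counted on some computed cases of the class; for further cases it may hold less often.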